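`O=[C:5]1[CH:1]=[C:3](OC(F)(F)F)[C@H:9]1F`

Groups first, then the bonds. A fluorine sits on the ring carbon C9, a trifluoromethoxy group sits on the ring carbon C3, and C9 is bonded to both C3 and the carbonyl carbon C5. The step as drawn: `O=[C:5]1[CH:1]=[C:3](OC(F)(F)F)[C@H:9]1F>>O=[C:5]=[CH:1]/[C:3](OC(F)(F)F)=[CH:9]\F`. The step drawn here, read from left to right, is an electrocyclic ring opening of a cyclobutenone to a vinylketene.

The reactant is an all-carbon four-membered ring, with the atoms in the order C5, C1, C3, C9. C5 carries the carbonyl oxygen and bears no hydrogen. C1 carries one hydrogen and is joined to C3 by the one double bond of the ring. C3 bears no hydrogen; its substituent is the trifluoromethoxy group, attached through oxygen, with all three of the group's fluorines on its carbon. C9 is the one saturated ring carbon. It carries one hydrogen and one fluorine, and with C3 and C5 as its other two neighbours it is a stereocentre, drawn as a single configuration.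

Every ring atom is a reacting atom, and the substituents stay where they are. C5-C9 breaks; this is the ring bond between the carbonyl carbon and the fluorine-bearing carbon. C5-C1 rises to a double bond. C3-C9 rises to a double bond. C1-C3 drops to a single bond. No new bond joins a pair of atoms that were unbonded in the reactant.

The product is an open chain, and what is new in it is the ketene unit, with C5 doubly bonded to both its oxygen and C1, and an alkene end at C9, which is no longer a stereocentre. The drawing fixes the geometry of that alkene: the fluorine on C9 stands on the same side as C1.

B3LYP-D3(BJ)/def2-SVP, gas phase, for energies, geometries and harmonic frequencies alike; in this class one molecule passes through the saddle point, and both barriers count from the reactant at its lowest located minimum. Vibrations keep half a quantum each even at absolute zero: the zero-point energy; its change on the way to the saddle point goes into the barrier. This reaction's barrier: 30.5 kcal/mol in electronic energy, 28.7 kcal/mol with zero-point energy; the correction is -1.8 kcal/mol. 606 reactions of the class are counted: their median correction is -1.7 kcal/mol, and four of five run from -1.9 kcal/mol to -1.5 kcal/mol. For a further reaction of the class: its electronic barrier less 1.7 kcal/mol, margin 0.2 kcal/mol: enough in at least four of five counted reactions. Here: 30.5 kcal/mol less 1.7 kcal/mol leaves 28.8 kcal/mol, against 28.7 kcal/mol computed: 0.1 kcal/mol apart, inside the margin.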